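Bonds to make and break in `Cl[c:4]1o[cH:3][cH:7][cH:1]1.Fc1cc(F)cc([CH:2]=[O:9])c1>>Fc1cc(F)cc([C@@H:2]2[C@H:3]3O[C@:4](Cl)([CH:1]=[CH:7]3)[O:9]2)c1`: C3-C2 and C4-O9 are the two new ones, and nothing on the drawing breaks outright. Reading the labels off the left side: C4 is the ring carbon of `Cl[c:4]1[cH:1][cH:7][cH:3]o1` that carries the chlorine, C3 is the other carbon beside the ring oxygen, and C1 and C7 lie between them. C2 and O9 are the aldehyde carbon and oxygen of `[O:9]=[CH:2]c1cc(F)cc(F)c1`. C2 keeps its aryl ring with the two fluorines and gets C3 as a new neighbour. On the right side, C2-O9 drops to a single bond, C3-C7 drops to a single bond, C1-C4 drops to a single bond, and C7-C1 rises to a double bond. As drawn, from left to right, this step is a hetero-Diels-Alder reaction of a diene with a heterodienophile. In the transition state the reacting atoms form a ring of six atoms, and the shape is endo.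

Note to self: this is one saddle point, and it can carry several numbers. How high is it? Counted from where? What happens to the number on the same geometries at another level?

Convention for these notes: here the level is ωB97M-V/def2-TZVP//B3LYP-D3(BJ)/def2-SVP in the gas phase, energies are told in electronic energy and a barrier is measured from the separated molecules, save where something else is named. For the two molecules coming in from apart, the calculation gives a barrier of 22.4 kcal/mol above the separated molecules, in electronic energy at ωB97M-V/def2-TZVP//B3LYP-D3(BJ)/def2-SVP in the gas phase.

The same saddle point also carries a barrier of 27.6 kcal/mol above the complex of the two partners, in electronic energy at ωB97M-V/def2-TZVP//B3LYP-D3(BJ)/def2-SVP in the gas phase. How far apart do the two zeros lie? Counted from the complex of the two partners the barrier in electronic energy at B3LYP-D3(BJ)/def2-SVP in the gas phase is 7.2 kcal/mol higher than counted from the separated molecules. The depth of the complex is no sharp number here: in a double-zeta basis close partners borrow each other's basis functions, and that lowers both the complex and the transition state by a few kcal/mol against the separated molecules.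

Next question: keep the geometries, swap the level. What does each one give? On the geometries optimised at B3LYP-D3(BJ)/def2-SVP, the saddle point's and those of the minima on both sides, the barrier in electronic energy above the separated molecules in the gas phase comes to 22.2 kcal/mol at B3LYP-D3(BJ)/def2-SVP, 29.1 kcal/mol at B3LYP/6-31G(d), 21.2 kcal/mol at M06-2X/6-31G(d), 23.1 kcal/mol at ωB97X-D/def2-SVP and 22.4 kcal/mol at ωB97M-V/def2-TZVP. Now each one goes beside the geometry's own level, one at a time. Set against B3LYP-D3(BJ)/def2-SVP, B3LYP/6-31G(d)//B3LYP-D3(BJ)/def2-SVP raises the barrier, counted from the separated molecules, by 6.9 kcal/mol; both barriers are in electronic energy in the gas phase. Then, set against B3LYP-D3(BJ)/def2-SVP, M06-2X/6-31G(d)//B3LYP-D3(BJ)/def2-SVP moves the barrier, counted from the separated molecules, by 1.0 kcal/mol: the two values count as about the same; both barriers are in electronic energy in the gas phase. For the third, set against B3LYP-D3(BJ)/def2-SVP, ωB97X-D/def2-SVP//B3LYP-D3(BJ)/def2-SVP moves the barrier, counted from the separated molecules, by 0.9 kcal/mol: the two values count as about the same; both barriers are in electronic energy in the gas phase.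

Where does the step lead? In `Fc1cc(F)cc([C@H:2]2[O:9][C@@:4]3(Cl)[CH:1]=[CH:7][C@@H:3]2O3)c1`, C4 holds the chlorine and two oxygens, O9 and the old ring oxygen, and C7-C1 is the double bond of the bridge between C4 and C3. The step has a reaction energy that comes to 5.7 kcal/mol between the minima at the two ends of the path, in electronic energy at ωB97M-V/def2-TZVP//B3LYP-D3(BJ)/def2-SVP in the gas phase. The same path shows a reaction energy that comes to 13.8 kcal/mol between the minima at the two ends of the path, in electronic energy at B3LYP-D3(BJ)/def2-SVP in the gas phase.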